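`c1cc(/[CH:3]=[CH:7]/[CH:5]=[CH:9]\[CH:2]=[CH2:1])ccn1`

The bonds to be made and broken among C1, C2, C3, C5, C7 and C9 can be read from the reaction as drawn: `c1cc(/[CH:3]=[CH:7]/[CH:5]=[CH:9]\[CH:2]=[CH2:1])ccn1>>c1cc([C@H:3]2[CH2:1][CH:2]=[CH:9][CH:5]=[CH:7]2)ccn1`. The step drawn here, read from left to right, is a 6 pi electrocyclic ring closure.

The reactant is an open-chain triene carrying a pyridine ring. Its six chain carbons run in the order C3, C7, C5, C9, C2, C1, with double bonds drawn at C3-C7, C5-C9 and C2-C1 and single bonds drawn at C7-C5 and C9-C2. The middle double bond, C5-C9, is drawn cis, with C7 and C2 on the same side of it. The double bond between C3 and C7 is drawn trans, with the pyridine ring and C5 on opposite sides. At one end of the chain, C1 is a terminal methylene carbon with two hydrogens. At the other end, C3 bears one hydrogen and the pyridine ring, attached through the ring carbon opposite the nitrogen. That ring carries no labels, and none of its bonds changes between the two drawings. Neither structure bears a formal charge.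

The one new bond is C1-C3, which joins the two ends of the chain. Nothing in the chain is severed outright; the three double bonds are what change. C1-C2 drops to a single bond, as do C9-C5 and C7-C3. C2-C9 rises to a double bond, and so does C5-C7.

The product is a six-membered carbocycle, a cyclohexadiene, in which C1 is a ring methylene. C3 is now a stereocentre, drawn as one enantiomer, and bears hydrogen, the pyridine ring, C1 and C7.

Gas phase, electronic energies, barriers from the reactant at its lowest located minimum; the geometries come from B3LYP-D3(BJ)/def2-SVP. At B3LYP/def2-SVP this step's barrier is 31.2 kcal/mol, at B3LYP-D3(BJ)/def2-SVP 28.1 kcal/mol: a move by -3.1 kcal/mol. Among the 171 steps of its class computed alike the median move is -1.5 kcal/mol; between -3.3 kcal/mol and -1.0 kcal/mol lie eight of ten: this step lies inside that span. For a next step of this class computed alike: add the class's median to the barrier at B3LYP/def2-SVP and allow for 1.8 kcal/mol: so near the sum came to the barrier at B3LYP-D3(BJ)/def2-SVP in eight of ten or more of these steps. For this step too the sum came within the allowance: 29.7 kcal/mol, 1.6 kcal/mol from its barrier at B3LYP-D3(BJ)/def2-SVP.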